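`CC(=O)[N-:6][N+:3](C)=[CH2:5].CS[C:8]#[CH:1]`

Reacting atoms first. N6 carries the negative charge and an acetyl group; N3, right next to it, carries the positive charge and a methyl group and is double-bonded to the methylene end C5. In the other molecule, C8 carries a methylsulfanyl group, and C1, its triple-bond partner, carries one hydrogen. The whole step as drawn: `CC(=O)[N-:6][N+:3](C)=[CH2:5].CS[C:8]#[CH:1]>>CS[C:8]1=[CH:1][N:6](C(C)=O)[N:3](C)[CH2:5]1`. As drawn, from left to right, this step is a 1,3-dipolar cycloaddition of an azomethine imine to an alkyne.

The left-hand molecule is an open three-atom chain, C5, N3, N6, neutral overall, with its two formal charges on the nitrogens. The right-hand one is a terminal alkyne with a sulfur on its internal carbon. The product is one neutral molecule, a five-membered ring of C8, C1, N6, N3 and C5, with both nitrogens free of formal charge. No bond is gone outright: C5-N3 drops to a single bond, and C8-C1, triple in the alkyne, is a double bond in the ring. New on the product side are two bonds, C5-C8 and N6-C1: the methylene end is bonded to the sulfur-bearing carbon, and the acetylated nitrogen to the carbon with the hydrogen.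

The geometries come from B3LYP-D3(BJ)/def2-SVP and stay the same at both levels; electronic energies in the gas phase are used throughout; reaction energies are differences between the separate, relaxed molecules of the two sides. From M06-2X/def2-TZVP to ωB97M-V/def2-TZVP this step's reaction energy goes from -61.9 kcal/mol to -64.6 kcal/mol: the reaction energy shifts by -2.7 kcal/mol. Over 137 counted steps of this class, the same change of level shifts the reaction energy by -3.2 kcal/mol in the median, by -4.0 kcal/mol to -2.5 kcal/mol in eight of ten; this step, one of those counted, lies inside that span. For a further step in this class, the class's rule gives that step's reaction energy at ωB97M-V/def2-TZVP as the one at M06-2X/def2-TZVP less 3.2 kcal/mol, allowing 0.8 kcal/mol, as far as that span reaches from the median; what the margin covers is the shift's spread among the counted steps, not the error of either level. This step by the rule: -61.9 kcal/mol less 3.2 kcal/mol comes to -65.1 kcal/mol; the value computed at ωB97M-V/def2-TZVP is -64.6 kcal/mol, a gap of 0.5 kcal/mol, inside the margin.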